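On first seeing `CC(=O)C(O)(O)C=O` beside `CC(=O)OC=C(O)O`, the forecaster thought of an acyl group walking from carbon to oxygen inside one molecule. Written out with labels, the step is `C[C:4](=O)[C:9](O)(O)[CH:1]=[O:2]>>C[C:4](=O)[O:2][CH:1]=[C:9](O)O`.

What the drawings say is quickly told. In the starting material the acetyl carbon C4 is bonded to C9, the carbon that carries two hydroxyl groups. C9 is also bonded to the aldehyde carbon C1, and C1 is double-bonded to O2. In the product C4 sits on O2 as an ester, and C9 is joined to C1 by a double bond while it keeps its two hydroxyl groups. The bond C9-C4 breaks. The bond C4-O2 forms. C9-C1 rises to a double bond, and C1-O2 drops to a single bond. The four reacting atoms C4, C9, C1 and O2 close a ring of four atoms at the transition state.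

The forecaster reasoned that the carbonyl group on C4 would let this carbon take up electron density from O2 while its bond to C9 stretched. It reasoned that the migrating carbon would therefore stay in touch with both partners, and it expected the two partial bonds to be long and alike in length. On the height of the climb, the forecaster argued that so small a ring and an awkward reshuffling of electrons along C9, C1 and O2 should make the passage costly. It thought that the two hydroxyl groups on C9 would ease this somewhat, since they could feed into the growing double bond and steady whatever negative character the departing acyl group might leave. The forecaster judged that the two ends of the path should lie close in energy, so it expected a saddle point roughly midway along the path.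

Now to the optimised saddle point, beginning with the bond that is being made. The geometry has a C4-O2 distance of 1.94 Å at the transition state, against a C4-O2 distance of 1.35 Å at the product end of the path. For this contact, the blind forecast of 1.90 Å for C4-O2 at the transition state came out 0.04 Å too short, which counts as a hit.

The bond that is being given up comes next. It starts from a C9-C4 distance of 1.56 Å at the reactant end of the path, and the saddle point shows a C9-C4 distance of 2.52 Å at the transition state. The forecast of 2.00 Å for C9-C4 came out 0.52 Å too short.

Distances are one way to look at the acyl group in transit; bond orders are another. A word on definitions: bond orders are Wiberg bond orders in the IAO basis and charges are IAO charges, at B3LYP-D3(BJ)/def2-SVP. By that measure the calculation finds a bond order of 0.30 for C4-O2 at the transition state and a bond order of 0.08 for C9-C4. The other two edges of the ring show a bond order of 1.15 for C9-C1 and a bond order of 1.12 for C1-O2. Counted as progress, C4-O2 has made 28% of its change in bond order, while C9-C4 has made 93% of its change in bond order. As for the sequence, C9-C4 is further along than C4-O2 at the transition state. The same analysis returns a synchronicity of 0.46 at the transition state.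

The charges tell where the electrons sit while C4 is between its two partners. On the oxygen the analysis has O2 with a charge of -0.37 e at the reactant end of the path and O2 with a charge of -0.57 e at the transition state. The migrating carbon appears as C4 with a charge of 0.37 e at the reactant end of the path and C4 with a charge of 0.42 e at the transition state. The carbon that is left is C9 with a charge of 0.32 e at the reactant end of the path and C9 with a charge of 0.43 e at the transition state.

How far along the path does the saddle point lie? Over both bonds, the two forming and breaking bonds have made 61% of their change in bond order on average. Regarding its place on the path, the blind forecast that the transition state would be central does not hold: the saddle point is late.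

That leaves the energies, and a convention is needed for them: barriers are counted from the minimum at the reactant end of the path; unless something else is named they are given in electronic energy, in the gas phase, at ωB97M-V/def2-TZVP//B3LYP-D3(BJ)/def2-SVP. The two ends of the path are separated by a reaction energy in electronic energy between the minima at the two ends of the path at ωB97M-V/def2-TZVP//B3LYP-D3(BJ)/def2-SVP in the gas phase that comes to 0.7 kcal/mol. Getting the acetyl group across the ring of four atoms costs a barrier in electronic energy above the minimum at the reactant end of the path at ωB97M-V/def2-TZVP//B3LYP-D3(BJ)/def2-SVP in the gas phase that comes to 55.8 kcal/mol. Here the blind forecast of 45.0 kcal/mol for the barrier in electronic energy above the minimum at the reactant end of the path at ωB97M-V/def2-TZVP//B3LYP-D3(BJ)/def2-SVP in the gas phase came out 10.8 kcal/mol too low.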